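Start with the drawing: `CC(=O)[N-:7]/[N+:8](C)=[N:4]/C.CC[C:9]#[C:3]C>>CC[C:9]1=[C:3](C)[N:4](C)[N:8](C)[N:7]1C(C)=O`. An acetyl group sits on N7, which bears the formal negative charge. A methyl group sits on N8, which bears the formal positive charge, and another methyl group sits on N4. Across the triple bond, C9 carries an ethyl group and C3 a methyl group. Two bonds form, N4-C3 and N7-C9, and a ring of five atoms closes through C3, C9, N7, N8 and N4.

As drawn, from left to right, this step is a 1,3-dipolar cycloaddition of an azimine to an alkyne.

Before anyone quotes a barrier for this saddle point, what has to be known? Which kind of energy is meant, and from which zero is it counted? The convention comes plainly: barriers are counted from the separated molecules; unless something else is named they are given in electronic energy, in the gas phase, at ωB97M-V/def2-TZVP//B3LYP-D3(BJ)/def2-SVP. On that footing the saddle point stands at a barrier in electronic energy above the separated molecules at ωB97M-V/def2-TZVP//B3LYP-D3(BJ)/def2-SVP in the gas phase that comes to 12.9 kcal/mol.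

Is bare electronic energy enough? Zero-point energy is the vibrational energy that a molecule keeps even at absolute zero. Including it brings a barrier in electronic energy with zero-point energy above the separated molecules at ωB97M-V/def2-TZVP//B3LYP-D3(BJ)/def2-SVP in the gas phase that comes to 14.2 kcal/mol. What does enthalpy show? The count in that kind of energy brings a barrier in enthalpy above the separated molecules at ωB97M-V/def2-TZVP//B3LYP-D3(BJ)/def2-SVP in the gas phase that comes to 13.4 kcal/mol.

Free energy needs its own questions. The harmonic treatment at the first standard state yields a barrier in free energy (harmonic, 1 atm) above the separated molecules at ωB97M-V/def2-TZVP//B3LYP-D3(BJ)/def2-SVP in the gas phase that comes to 28.8 kcal/mol. What of the low modes? Grimme's treatment of them yields a barrier in free energy (low modes after Grimme, 1 atm) above the separated molecules at ωB97M-V/def2-TZVP//B3LYP-D3(BJ)/def2-SVP in the gas phase that comes to 28.4 kcal/mol. And the standard state? The harmonic count there stands at a barrier in free energy (harmonic, 1 M) above the separated molecules at ωB97M-V/def2-TZVP//B3LYP-D3(BJ)/def2-SVP in the gas phase that comes to 26.9 kcal/mol. With the low modes after Grimme, the calculation arrives at a barrier in free energy (low modes after Grimme, 1 M) above the separated molecules at ωB97M-V/def2-TZVP//B3LYP-D3(BJ)/def2-SVP in the gas phase that comes to 26.6 kcal/mol.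

All of these start from the separated molecules. What if the count starts from the complex? Electronic energy then gives a barrier in electronic energy above the complex of the two partners at ωB97M-V/def2-TZVP//B3LYP-D3(BJ)/def2-SVP in the gas phase that comes to 18.6 kcal/mol. In free energy, the same zero gives a barrier in free energy (low modes after Grimme, 1 M) above the complex of the two partners at ωB97M-V/def2-TZVP//B3LYP-D3(BJ)/def2-SVP in the gas phase that comes to 20.6 kcal/mol.

How far apart do the two zeros lie? Counted from the complex of the two partners the barrier in electronic energy at B3LYP-D3(BJ)/def2-SVP in the gas phase is 8.6 kcal/mol higher than counted from the separated molecules. One caution: in a basis of this size each partner borrows the other's basis functions once the two are close, which lowers the complex and the transition state by a few kcal/mol against the separated molecules (basis-set superposition).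

Where does the step lead? The path has a -48.5 kcal/mol reaction energy in electronic energy between the minima at the two ends of the path at B3LYP-D3(BJ)/def2-SVP in the gas phase. The step shows a -50.0 kcal/mol reaction energy in electronic energy between the minima at the two ends of the path at ωB97M-V/def2-TZVP//B3LYP-D3(BJ)/def2-SVP in the gas phase.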